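The structures as drawn are `C[C@H:2](F)[CH2:6][O:4][CH:1]=[O:7]>>C[C:2](F)=[CH2:6].[O:4]=[CH:1][OH:7]`. As drawn, from left to right, this step is an ester pyrolysis (syn elimination of an acid from a carboxylic or carbonic ester). The reactant `C[C@H:2](F)[CH2:6][O:4][CH:1]=[O:7]` is a formate ester that carries a three-carbon chain on its alkyl oxygen. That oxygen, O4, joins the methylene carbon C6 to the formyl carbon C1, and C1 bears the carbonyl oxygen O7 and one hydrogen of its own. Next to C6 stands C2, a stereocentre that bears a fluorine atom, a methyl group and the hydrogen H2. The reacting atoms run along one chain, from H2 through C2, C6, O4 and C1 to O7, with the former H2 and the carbonyl oxygen at its two ends. The fluorine atom stands on the carbon that gives up hydrogen, and the carbon that gives up oxygen, C6, bears two hydrogens besides its bonds to C2 and O4. One bond forms in this step and two break. H2 passes from C2 to O7: H2-C2 breaks and H2-O7 forms. C6-O4 breaks, and this separates the molecule into two fragments. C2-C6 rises to a double bond, O4-C1 rises to a double bond, and C1-O7 drops to a single bond. At the saddle point the six atoms H2, C2, C6, O4, C1 and O7 form a ring. Two molecules result: the alkene `[CH2:6]=[C:2](C)F`, with its new double bond between C2 and C6 and with fluorine and methyl on C2, and formic acid `[O:4]=[CH:1][OH:7]`, in which O4 is now the carbonyl oxygen and O7 bears the former H2. Counted from the reactant at its lowest located minimum: electronic energies, gas phase, geometries from B3LYP-D3(BJ)/def2-SVP throughout. This step's barrier is 53.8 kcal/mol at B3LYP-D3(BJ)/def2-SVP and 53.3 kcal/mol at B3LYP-D3(BJ)/def2-TZVP: it moves by -0.5 kcal/mol. For that change the class's median is -1.0 kcal/mol over 202 steps computed alike; eight of ten lie between -1.7 kcal/mol and +0.1 kcal/mol; this step lies inside that span. The barrier at B3LYP-D3(BJ)/def2-SVP with the class's median added came within 1.1 kcal/mol of the barrier at B3LYP-D3(BJ)/def2-TZVP in eight of ten or more of these steps: allow for as much on a next step of the class. For this step too the sum came within the allowance: 52.8 kcal/mol, 0.5 kcal/mol from its barrier at B3LYP-D3(BJ)/def2-TZVP; taken as it is, the barrier at B3LYP-D3(BJ)/def2-SVP misses that at B3LYP-D3(BJ)/def2-TZVP by 0.5 kcal/mol; this step is itself among the 202 steps counted.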